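`C[C:4]1=[CH:5][CH2:7][CH:1]=[C:6](Br)[CH2:8]1`

A methyl group on C4 and a bromine atom on C6 flank the methylene carbon C8, whereas the methylene carbon C7 lies between the ring carbons C5 and C1, each of which bears one hydrogen. The reaction as drawn is `C[C:4]1=[CH:5][CH2:7][CH:1]=[C:6](Br)[CH2:8]1>>C[c:4]1[cH:5][cH:7][cH:1][c:6](Br)[cH:8]1.[H][H]`. The step drawn here, read from left to right, is a loss of dihydrogen from a cyclohexa-1,4-diene to an arene. The six-membered ring of the reactant holds double bonds at C5-C4 and C6-C1, and the methylene carbons C7 and C8 separate them. Bond H7-C7 breaks at C7 and bond C8-H8 breaks at C8, and the hydrogens H7 and H8 leave the ring as dihydrogen through the new bond H7-H8. In the arene ring of the product, C7-C5, C7-C1, C4-C8 and C8-C6 gain double-bond character, and C7 and C8 each bear one hydrogen. The geometries come from B3LYP-D3(BJ)/def2-SVP; the barriers, electronic energies in the gas phase, count from the reactant at its lowest located minimum. This step's barrier reads 53.5 kcal/mol at M06-2X/def2-TZVP and 52.5 kcal/mol at ωB97M-V/def2-TZVP, a move by -1.0 kcal/mol. Among the 100 steps of its class computed alike the median move is -0.8 kcal/mol; between -1.0 kcal/mol and -0.4 kcal/mol lie eight of ten: this step lies at the lower edge of that span. An estimate for a next step of the class computed alike: its barrier at M06-2X/def2-TZVP and the class's median on top, 0.4 kcal/mol either way, for the barrier at ωB97M-V/def2-TZVP; eight of ten or more of the counted steps bear that out. If nothing is added, this step's barrier at M06-2X/def2-TZVP is 1.0 kcal/mol off the one at ωB97M-V/def2-TZVP; once the median is added the distance is 0.2 kcal/mol (the sum: 52.7 kcal/mol): within the allowance. None of the 100 steps counted is this step.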